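As drawn in `c1ccc([N-:6][N+:8]#[CH:2])cc1.COC[C:1]#[CH:4]>>COC[c:1]1[n:6](-c2ccccc2)[n:8][cH:2][cH:4]1`, a phenyl ring sits on N6 and a methoxymethyl group on C1, while C2 and C4 each bear one hydrogen and no other group. One molecule is a nitrile imine, a chain of three atoms in which C2 is triple-bonded to N8. N8 carries the formal positive charge, and N6, joined to N8 by a single bond, carries the formal negative charge. The other molecule is a terminal alkyne, methyl propargyl ether: C4 is its terminal carbon, C1 its inner one, and a methylene group on C1 leads to the ether oxygen and its methyl group. Two bonds form between the molecules: C2-C4 and N6-C1 each join an end of the three-atom chain to an end of the alkyne. The product holds a new ring of five atoms, made up of C1, N6, N8, C2 and C4, and it carries no formal charges. C2-N8 and C4-C1, triple bonds as drawn in the reactants, end as bonds of that ring.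

This reaction's class has a card (a summary in numbers, counted over reactions of one class), which rests on 30 reactions of our own computing; each is, as drawn, a 1,3-dipolar cycloaddition of a nitrile imine to an alkyne; these reactions all pair a nitrile imine with a terminal alkyne; of each the card counts the path that bonds the substituted carbon of the alkyne to the nitrogen end of the dipole. The level is ωB97M-V/def2-TZVP//B3LYP-D3(BJ)/def2-SVP in the gas phase, the energies are electronic, and a barrier counts from the separated molecules. 6.0 kcal/mol is the card's median barrier, and 1.4 kcal/mol to 8.8 kcal/mol holds eight of ten of its barriers. As an estimate for a member left out, the median of the others has a mean absolute error of 2.5 kcal/mol; for 47% of the members it lies within two kcal/mol. The estimate for this reaction is 6.0 kcal/mol: the median of the members beside it. This reaction's own calculation finds a barrier of 6.4 kcal/mol. Among the card's barriers this one lies inside the span that holds eight of ten. The estimate stands 0.4 kcal/mol too low, which is smaller than the 2.5 kcal/mol that the card errs by on the mean. At the saddle point, C2-C4 spans 2.24 Å to 2.35 Å over the card's middle eight tenths, is estimated at 2.30 Å and calculated at 2.27 Å; N6-C1 spans 2.45 Å to 2.70 Å over the card's middle eight tenths, is estimated at 2.62 Å and calculated at 2.57 Å.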